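One bond has to break, and the drawing shows which: `CC(=O)[N:4]1[CH2:5][CH:8]=[C:9]1c1ccc([N+](=O)[O-])cc1>>CC(=O)/[N:4]=[C:9](\c1ccc([N+](=O)[O-])cc1)[CH:8]=[CH2:5]`. N4-C5 is the bond that breaks. I check the product for a bond between two atoms that are unbonded in the reactant, and I find none. That settles the bookkeeping of what breaks and what forms.

The step drawn here, read from left to right, is a ring opening of N-acyl-2-azetines to N-acyl-1-azadienes.

The drawn bond orders change as well. N4-C9 rises to a double bond. C8-C5 rises to a double bond. C9-C8 drops to a single bond.

Now the neighbours. The reactant holds a four-membered ring. N4 carries an acetyl group. C9 carries a phenyl ring, and that ring has a nitro group at its para position. C5 is a methylene end. C8 has one hydrogen.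

I write down what is open. How far does N4-C5 stretch on the way to the saddle point? Do the drawn changes run through one stretch of the path, or does the path pause somewhere? Does the saddle point sit nearer the reactant or nearer the product? Which end of the breaking bond takes up electrons? And how high is the climb?

I take the length now. The reactant has N4-C5 measuring 1.48 Å at the reactant end of the path, and the breaking bond stretches out to N4-C5 measuring 2.05 Å at the transition state.

Length alone is not enough for me, so I turn to bond orders. By bond order is meant the Wiberg bond order in the IAO basis, by charge the IAO charge, at B3LYP-D3(BJ)/def2-SVP. The breaking bond shows N4-C5 with a bond order of 0.54 at the transition state. N4-C5 has made 48% of its change in bond order. The ring bonds around it show N4-C9 with a bond order of 1.34, C8-C5 with a bond order of 1.36 and C9-C8 with a bond order of 1.43. I can place the saddle point now: the transition state is central. As for the course of the path, along the path the bonds change in one stage.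

Next, the two ends of the breaking bond. On the nitrogen side I set a charge of -0.17 e on N4 at the reactant end of the path beside a charge of -0.26 e on N4 at the transition state. On the carbon side I set a charge of -0.12 e on C5 at the reactant end of the path beside a charge of -0.11 e on C5 at the transition state.

That leaves the energy. What follows is electronic energy at ωB97M-V/def2-TZVP on geometries from B3LYP-D3(BJ)/def2-SVP in the gas phase, with each barrier counted from the reactant at its lowest located minimum, wherever nothing else is named. I want the climb across several methods, not one alone. The barrier in electronic energy above the reactant at its lowest located minimum in the gas phase, always with the saddle point and the minima on both sides as optimised at B3LYP-D3(BJ)/def2-SVP, comes to 36.5 kcal/mol at B3LYP-D3(BJ)/def2-SVP, 35.0 kcal/mol at B3LYP/6-31G(d), 39.5 kcal/mol at M06-2X/6-311+G(d,p), 41.2 kcal/mol at PBE0-D3(BJ)/def2-SVP and 38.3 kcal/mol at ωB97M-V/def2-TZVP.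

What happens once a continuum surrounds the molecule? The barrier, counted from the reactant at its lowest located minimum, moves by 0.4 kcal/mol on the way from the gas phase into a conductor-like polarizable continuum model of acetonitrile, at B3LYP-D3(BJ)/def2-SVP, in electronic energy: the two values count as about the same.

One question remains: where does the step end? The calculation closes the step with a reaction energy that comes to -7.1 kcal/mol between the reactant and the product, each at its lowest located minimum, in electronic energy at ωB97M-V/def2-TZVP//B3LYP-D3(BJ)/def2-SVP in the gas phase.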